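Two bonds are at issue in `C[N+:5](C)([C@H:2](C1CC1)[CH:7]=[CH2:4])[O-:6]>>C[N:5](C)[O:6][CH2:4]/[CH:7]=[CH:2]/C1CC1`: C4-O6 has to be made and C2-N5 has to be broken. The step drawn here, read from left to right, is a [2,3]-Meisenheimer rearrangement of an allylic amine oxide. On the left stands an amine oxide: N5 carries a formal positive charge and is bonded to two methyl groups, to O6 and to C2, while O6 carries a formal negative charge and has N5 as its sole partner. C2 is a stereocentre, drawn with a defined configuration, and holds a hydrogen, a cyclopropyl group and a vinyl group, in which C7 is double-bonded to the methylene end C4. On the right stands an uncharged hydroxylamine ether, with O6 linking N5 to C4 and N5 left with the methyl groups and O6 as its three partners. The three-carbon chain is attached through C2 on the left and through C4 on the right. C4-C7 drops to a single bond and C7-C2 rises to a double bond, drawn trans, with the cyclopropyl group on C2 across from C4. C2 is an alkene carbon on the right, with no stereocentre left in the molecule. The comparison is of electronic energies in the gas phase; the two levels differ in how the energy is computed, not in the structures: the geometries are those of B3LYP-D3(BJ)/def2-SVP; a reaction energy is the difference between the reactant and the product, each at its lowest located minimum. This step's reaction energy reads -17.2 kcal/mol at B3LYP-D3(BJ)/def2-SVP and -13.0 kcal/mol at ωB97M-V/def2-TZVP; the shift is +4.2 kcal/mol. For this class (91 counted steps), the shift has its median at +3.3 kcal/mol; +1.3 kcal/mol to +4.1 kcal/mol holds eight of ten; this step, one of those counted, lies over that span. For a further step of this class, add 3.3 kcal/mol to its reaction energy at B3LYP-D3(BJ)/def2-SVP to estimate the one at ωB97M-V/def2-TZVP; 2.0 kcal/mol is the margin, as far as that span reaches from the median; such a margin covers the move from one level to the other and says nothing of the error left at the second; 2.0 kcal/mol of margin on a median of 3.3 kcal/mol is more than half: what carries to a further step is the direction of the shift more than its size. Applied to this step, the rule turns -17.2 kcal/mol into -13.9 kcal/mol (plus 3.3 kcal/mol); at ωB97M-V/def2-TZVP the calculation gives -13.0 kcal/mol, a gap of 0.9 kcal/mol, inside the margin; taken over unchanged, the value at B3LYP-D3(BJ)/def2-SVP would lie 4.2 kcal/mol from the one at ωB97M-V/def2-TZVP; since the margin is the span's longer side, a step beyond the end nearer the median can still lie inside it.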